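`N#CC[B:3](CC#N)[C@@H:5]1[CH:9]=[CH:8][CH:2]=[CH:4]1`

Boron B3 carries two cyanomethyl groups and sits on C5, the saturated ring carbon. The molecule holds a five-membered ring of carbon atoms. Next to C5 stand C9 and C4, and each of these is doubly bonded to a further ring carbon, C9 to C8 and C4 to C2. The step is drawn as `N#CC[B:3](CC#N)[C@@H:5]1[CH:9]=[CH:8][CH:2]=[CH:4]1>>N#CC[B:3](CC#N)[C@H:9]1[CH:5]=[CH:4][CH:2]=[CH:8]1`. The step drawn here, read from left to right, is a [1,5]-sigmatropic shift of a boryl group around a cyclopentadiene ring. The molecules on the two sides of this step are the same, though atoms have changed places: the step is degenerate. Read from one side to the other, B3-C9 forms and B3-C5 breaks, while C5-C4 and C8-C2 rise to a double bond and C9-C8 and C2-C4 drop to a single bond.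

From the structures one would expect boron to pass over the C5-C9 edge in a bridged arrangement, bonded partly to both carbons. The forecaster reasoned that the empty p orbital of boron would accept electron density from the ring. The two cyanomethyl groups should make boron still more electron-poor, and that should strengthen this interaction. The barrier should then lie below what a carbon or hydrogen shift would require. The forecaster concluded that the step would be thermoneutral, since the same molecule would stand on both sides.

How high is the saddle point? Throughout, barriers are counted from the reactant at its lowest located minimum; unless something else is named they are given in electronic energy, in the gas phase, at ωB97M-V/def2-TZVP//B3LYP-D3(BJ)/def2-SVP. The calculation arrives at a 1.4 kcal/mol barrier in electronic energy above the reactant at its lowest located minimum at ωB97M-V/def2-TZVP//B3LYP-D3(BJ)/def2-SVP in the gas phase. The blind forecast of 12.0 kcal/mol for the barrier in electronic energy above the reactant at its lowest located minimum at ωB97M-V/def2-TZVP//B3LYP-D3(BJ)/def2-SVP in the gas phase came out 10.6 kcal/mol too high.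

The kind of energy comes next. The zero-point correction brings a 1.3 kcal/mol barrier in electronic energy with zero-point energy above the reactant at its lowest located minimum at ωB97M-V/def2-TZVP//B3LYP-D3(BJ)/def2-SVP in the gas phase. Enthalpy yields a 0.9 kcal/mol barrier in enthalpy above the reactant at its lowest located minimum at ωB97M-V/def2-TZVP//B3LYP-D3(BJ)/def2-SVP in the gas phase. The free energy of activation is the free-energy difference between the saddle point and the reactant, the quantity that enters the rate of a step. Here the calculation places a 2.0 kcal/mol barrier in free energy (harmonic, 1 atm) above the reactant at its lowest located minimum at ωB97M-V/def2-TZVP//B3LYP-D3(BJ)/def2-SVP in the gas phase. Going from electronic energy to free energy (harmonic, 1 atm) at B3LYP-D3(BJ)/def2-SVP in the gas phase moves the barrier, counted from the reactant at its lowest located minimum, by 0.6 kcal/mol, which counts as about the same. Treating the low modes after Grimme gives a 1.9 kcal/mol barrier in free energy (low modes after Grimme, 1 atm) above the reactant at its lowest located minimum at ωB97M-V/def2-TZVP//B3LYP-D3(BJ)/def2-SVP in the gas phase. The change of standard state gives a 2.0 kcal/mol barrier in free energy (harmonic, 1 M) above the reactant at its lowest located minimum at ωB97M-V/def2-TZVP//B3LYP-D3(BJ)/def2-SVP in the gas phase, and with the low modes treated after Grimme it gives a 1.9 kcal/mol barrier in free energy (low modes after Grimme, 1 M) above the reactant at its lowest located minimum at ωB97M-V/def2-TZVP//B3LYP-D3(BJ)/def2-SVP in the gas phase.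

The level of theory is the second variable. The barrier in electronic energy above the reactant at its lowest located minimum in the gas phase, always with the saddle point and the minima on both sides as optimised at B3LYP-D3(BJ)/def2-SVP, comes to 1.8 kcal/mol at B3LYP-D3(BJ)/def2-SVP, 1.7 kcal/mol at B3LYP-D3(BJ)/6-31G(d), 0.5 kcal/mol at M06-2X/def2-TZVP, -0.4 kcal/mol at PBE0-D3(BJ)/def2-TZVP and 1.4 kcal/mol at ωB97M-V/def2-TZVP. Taking these in turn, going from B3LYP-D3(BJ)/def2-SVP to B3LYP-D3(BJ)/6-31G(d)//B3LYP-D3(BJ)/def2-SVP, in electronic energy in the gas phase, moves the barrier, counted from the reactant at its lowest located minimum, by 0.1 kcal/mol, which counts as about the same. Next, going from B3LYP-D3(BJ)/def2-SVP to M06-2X/def2-TZVP//B3LYP-D3(BJ)/def2-SVP, in electronic energy in the gas phase, lowers the barrier, counted from the reactant at its lowest located minimum, by 1.3 kcal/mol. Then, going from B3LYP-D3(BJ)/def2-SVP to PBE0-D3(BJ)/def2-TZVP//B3LYP-D3(BJ)/def2-SVP, in electronic energy in the gas phase, lowers the barrier, counted from the reactant at its lowest located minimum, by 2.2 kcal/mol.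

The last variable is the medium. Going from the gas phase to a conductor-like polarizable continuum model of acetonitrile at B3LYP-D3(BJ)/def2-SVP, in electronic energy, moves the barrier, counted from the reactant at its lowest located minimum, by 0.0 kcal/mol, which counts as about the same. Likewise, going from the gas phase to the SMD (solvation model based on density) continuum model of acetonitrile at B3LYP-D3(BJ)/def2-SVP, in electronic energy, moves the barrier, counted from the reactant at its lowest located minimum, by 0.4 kcal/mol, which counts as about the same. For the second solvent, going from the gas phase to a conductor-like polarizable continuum model of toluene at B3LYP-D3(BJ)/def2-SVP, in electronic energy, moves the barrier, counted from the reactant at its lowest located minimum, by 0.0 kcal/mol, which counts as about the same. Finally, going from the gas phase to the SMD (solvation model based on density) continuum model of toluene at B3LYP-D3(BJ)/def2-SVP, in electronic energy, moves the barrier, counted from the reactant at its lowest located minimum, by 0.1 kcal/mol, which counts as about the same.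

The step leads to its mirror partner on the ring. The two sides show a reaction energy of 0.0 kcal/mol in electronic energy between the separate, relaxed molecules of the two sides at ωB97M-V/def2-TZVP//B3LYP-D3(BJ)/def2-SVP in the gas phase. The blind forecast of 0.0 kcal/mol for the reaction energy in electronic energy between the separate, relaxed molecules of the two sides at ωB97M-V/def2-TZVP//B3LYP-D3(BJ)/def2-SVP in the gas phase came out exactly right, which counts as a hit. The path ends on a reaction energy of -0.9 kcal/mol in electronic energy between the minima at the two ends of the path at ωB97M-V/def2-TZVP//B3LYP-D3(BJ)/def2-SVP in the gas phase. The same path shows a reaction energy of -0.7 kcal/mol in electronic energy between the minima at the two ends of the path at B3LYP-D3(BJ)/def2-SVP in the gas phase.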